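On seeing `[H]/[N:4]=[C:1](\O)CO[CH:6](C)[OH:8]` beside `C[C:6](=[O:8])OC[CH:1]([NH2:4])O`, the forecaster thought of a double hydrogen transfer within one molecule. The drawn structures say which atoms take part. H6 leaves C6 and goes to C1, so C6-H6 breaks and C1-H6 forms. H8 leaves O8 and goes to N4, so O8-H8 breaks and N4-H8 forms. C6, H6, C1, N4, H8 and O8 close a ring of six atoms at the transition state.

How high would the barrier be? The forecaster reasoned that passing a hydrogen from one carbon to another should be the hard part of the step. It reasoned that the old bond of H6 would have to stretch before the new one gained strength. The oxygen substituents on C1 and on C6 were expected to steady whatever charge developed, and the shift of H8 was expected to keep charge separation down. The chain that links the two ends was thought to allow the ring without trouble. The forecaster concluded that these helps should offset a part of the cost of moving H6.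

Where would the two hydrogens stand? The forecaster pictured H6 roughly midway between its two carbons but somewhat closer to C6. The move of H8 was expected to be the easier one, and the forecaster thought that it would trail the move of H6. H8 should then still be some way from N4 at the saddle point.

What would the transition state look like as a whole? The forecaster expected a step that releases energy and argued that its transition state should therefore not lie near the product side. Its guess was a central one.

Now to the optimised saddle point, and to H6 as the opening question. The geometry shows C1-H6 measuring 1.58 Å at the transition state, against C1-H6 measuring 1.12 Å at the product end of the path. On this distance, the blind forecast of 1.45 Å for C1-H6 at the transition state came out 0.13 Å too short, which counts as a hit. The bond that H6 gives up appears as C6-H6 measuring 1.29 Å, having started as C6-H6 measuring 1.12 Å at the reactant end of the path.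

The next question is H8. The calculation places N4-H8 measuring 1.07 Å at the transition state, and the finished bond is N4-H8 measuring 1.02 Å at the product end of the path. The blind forecast of 1.30 Å for N4-H8 at the transition state came out 0.23 Å too long. On the oxygen side the same structure has O8-H8 measuring 1.64 Å.

How far has each bond come? A convention is needed for that: by bond order is meant the Wiberg bond order in the IAO basis, by charge the IAO charge, at B3LYP-D3(BJ)/def2-SVP. For the hydrogen on its way to nitrogen, N4-H8 has made 81% of its change in bond order at the transition state, and O8-H8 has made 84% of its change in bond order. For the hydrogen between the carbons, C1-H6 has made 33% of its change in bond order, and C6-H6 has made 38% of its change in bond order. As to the sequence, along the path O8-H8 and N4-H8 change together, and along the path C1-H6 lags behind N4-H8. The forecaster's guess that the move of H8 would trail the move of H6 does not hold. Over the whole course, the path runs in one stage.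

What do these shares come to for the transition state as a whole? In the calculation, on average the four forming and breaking bonds stand at 59% of their change in bond order at the transition state. Regarding its place on the path, the blind forecast that the transition state would be central holds: this is a central transition state.

The energies remain. Their convention comes here: what follows is electronic energy at M06-2X/def2-TZVP on geometries from B3LYP-D3(BJ)/def2-SVP in the gas phase wherever nothing else is named, with each barrier counted from the minimum at the reactant end of the path. From end to end the step has a reaction energy in electronic energy between the minima at the two ends of the path at M06-2X/def2-TZVP//B3LYP-D3(BJ)/def2-SVP in the gas phase that comes to -9.6 kcal/mol. The climb to the saddle point comes out as a barrier of 45.5 kcal/mol in electronic energy above the minimum at the reactant end of the path at M06-2X/def2-TZVP//B3LYP-D3(BJ)/def2-SVP in the gas phase. For that height, the blind forecast of 32.0 kcal/mol for the barrier in electronic energy above the minimum at the reactant end of the path at M06-2X/def2-TZVP//B3LYP-D3(BJ)/def2-SVP in the gas phase came out 13.5 kcal/mol too low.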